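Bonds to make and break, by label, for `CCOC(=O)[C:9](/[CH:2]=[CH:1]\[CH:5]=[CH2:3])=[C:7]=O>>CCOC(=O)[C:9]1=[CH:2][CH:1]=[CH:5][CH2:3][C:7]1=O`: C7-C3 is the one to make. The step drawn here, read from left to right, is a six-electron ring closure of a dienylketene to a cyclohexa-2,4-dienone.

On the left stands an open-chain ketene. C7 carries the oxygen by a double bond, is doubly bonded to C9 as well, and bears no hydrogen. C9 carries the ethyl ester group and the dienyl chain, which runs C2, C1, C5, C3 and ends in the methylene carbon C3. The double bond C2-C1 is drawn with C9 and C5 cis across it.

On the right stands a six-membered ring ketone. The new bond C7-C3 closes it, and nothing breaks outright: the other changes are all between double and single. C7-C9 drops to a single bond, and C7 is now the ketone carbon between C9 and C3. C2-C1 and C5-C3 each drop to a single bond as well. C9-C2 rises to a double bond, with the ester group on C9 next to the ketone carbon. C1-C5 rises to a double bond too, and C3 is now a ring methylene between C5 and C7.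

One set of geometries, optimised at B3LYP-D3(BJ)/def2-SVP, serves both levels; reaction energies are differences between the reactant and the product, each at its lowest located minimum; the comparison is of electronic energies in the gas phase. From B3LYP-D3(BJ)/def2-SVP to B3LYP-D3(BJ)/def2-TZVP this step's reaction energy goes from -20.1 kcal/mol to -17.5 kcal/mol, a shift of +2.6 kcal/mol. Among the 127 steps counted for this class, the shift has a median of +3.3 kcal/mol, eight of ten from +2.5 kcal/mol to +4.2 kcal/mol; among those counted, this step lies inside that span. On a further step of the class, the estimate of the reaction energy at B3LYP-D3(BJ)/def2-TZVP is the value at B3LYP-D3(BJ)/def2-SVP plus 3.3 kcal/mol; 0.9 kcal/mol is the margin (how far that span reaches from its median); that margin is on the change of level alone. This step by the rule: -20.1 kcal/mol plus 3.3 kcal/mol comes to -16.8 kcal/mol; the calculation at B3LYP-D3(BJ)/def2-TZVP has -17.5 kcal/mol, 0.7 kcal/mol away, inside the margin.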